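The starting structure is an imidoyl azide, and the groups on its reacting atoms can be read straight from the drawing: `C/[N:8]=[C:4](\c1ccccc1Cl)[N:3]=[N+:7]=[N-:1]>>C[n:8]1[c:4](-c2ccccc2Cl)[n:3][n:7][n:1]1`. N8 carries a methyl group and is doubly bonded to C4. C4 carries a phenyl ring with a chlorine on the ring carbon next to the point of attachment, and its remaining bond goes to N3. N3 opens the azide chain: it is bonded to the central N7, which bears a formal positive charge, and N7 is bonded to the terminal N1, which bears a formal negative charge. The drawing fixes the carbon-nitrogen double bond with the methyl group and the azide chain on opposite sides. Neither the methyl group nor the chlorinated ring takes part in any bond change in this step. Nothing leaves and no hydrogen moves, so reactant and product are isomers.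

The imine nitrogen and the terminal azide nitrogen are the two ends of the sequence N8, C4, N3, N7, N1. The one new bond joins those ends: N8-N1 forms, and a ring closes. The product, `C[n:8]1[n:1][n:7][n:3][c:4]1-c1ccccc1Cl`, is a tetrazole: a five-membered ring of one carbon and four nitrogens, with the methyl group on one ring nitrogen and the chlorinated phenyl ring on the ring carbon. Around the drawn ring, C4 is bonded to N8 and N3, and the nitrogens run N3, N7, N1, N8. In that drawing C4-N3 rises to a double bond, and N8-C4 and N3-N7 drop to single bonds. No bond breaks as drawn, and the formal charges of the azide chain are gone from the product. How high is the barrier to this ring closure?

Energies are electronic, at B3LYP-D3(BJ)/def2-SVP; the barrier is counted from the minimum at the reactant end of the path; each number in a solvent rests on single points at the gas-phase geometries and is set against the gas phase; 0.5 kcal/mol or less counts as about the same. The calculation finds a barrier of 13.7 kcal/mol in the gas phase for this closure. In acetonitrile the conductor-like model lowers the barrier by 0.5 kcal/mol and SMD lowers it by 1.2 kcal/mol: the first counts as about the same as in the gas phase. In toluene the conductor-like model lowers the barrier by 0.3 kcal/mol and SMD lowers it by 1.0 kcal/mol: the first counts as about the same as in the gas phase. Between the two solvents in the conductor-like model the barrier differs by 0.2 kcal/mol, which counts as about the same. The charges are IAO charges. The labelled atoms are N8 with its methyl group, C4 with its aryl ring, and N3, N7 and N1 of the azide chain, and the bonds that change at them are N8-N1, which forms, C4-N3, which rises to a double bond, N8-C4 and N3-N7, which drop to single bonds, and N7-N1. Signs aside, the labelled atoms bear 0.23 e less charge at the transition state than at the reactant end of the path. In every 100 steps computed alike whose labelled atoms bear over 0.10 e less charge, signs aside, at the transition state, acetonitrile in the conductor-like model lowers the barrier in 31, raises it in 34 and leaves it about the same in 35: this step belongs to the 35 with about the same barrier; in SMD acetonitrile lowers this step's barrier.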